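Begin with what cannot differ between the two paths: the starting structures. One partner is `C[C:2](C)=[S+:1][O-:9]`. There C2 carries two methyl groups and is doubly bonded to S1, S1 has a formal positive charge, and O9 on S1 has a formal negative charge. The other partner is `Fc1cccc([C:3]#[CH:8])c1`. There C3 carries the fluorophenyl ring and is triply bonded to C8, the end that bears hydrogen. In both paths the two ends of the chain C2, S1, O9 attach to the two carbons of the triple bond, and a five-membered ring closes from C2, S1, O9, C3 and C8. In both, C2-S1 drops to a single bond and C3-C8 drops to a double bond.

The fork lies in the pairing, and only there. The substituted carbon at carbon path is drawn as `C[C:2](C)=[S+:1][O-:9].Fc1cccc([C:3]#[CH:8])c1>>C[C:2]1(C)[S:1][O:9][CH:8]=[C:3]1c1cccc(F)c1`. Here C2-C3 forms and O9-C8 forms, giving `C[C:2]1(C)[S:1][O:9][CH:8]=[C:3]1c1cccc(F)c1`, where the ring-bearing carbon is bonded to C2. The substituted carbon at oxygen path is drawn as `C[C:2](C)=[S+:1][O-:9].Fc1cccc([C:3]#[CH:8])c1>>C[C:2]1(C)[S:1][O:9][C:3](c2cccc(F)c2)=[CH:8]1`. Here C2-C8 forms and O9-C3 forms, giving `C[C:2]1(C)[CH:8]=[C:3](c2cccc(F)c2)[O:9][S:1]1`, where the ring-bearing carbon is bonded to O9.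

Two drawings settle nothing, and three things have to be known. How high is each transition state? Can the two heights be told apart? And what separates the two structures at the saddle point?

The terms need pinning down before any bond is weighed: by bond order is meant the Wiberg bond order in the IAO basis, by charge the IAO charge, at B3LYP-D3(BJ)/def2-SVP. At each transition state the reacting atoms form a ring of five atoms. Where along the path does that structure sit? The transition state is early in both paths.

Now the heights, and the convention for them comes with a condition: unless something else is named, barriers are counted from the separated molecules and given in electronic energy, in the gas phase, at ωB97M-V/def2-TZVP//B3LYP-D3(BJ)/def2-SVP. How high, then, is each path? The barrier in electronic energy above the separated molecules at ωB97M-V/def2-TZVP//B3LYP-D3(BJ)/def2-SVP in the gas phase on the substituted carbon at oxygen path, 23.6 kcal/mol, and that on the substituted carbon at carbon path, 23.2 kcal/mol, are about the same.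

Two numbers alone prove nothing until the gap between them has been judged. The barrier in electronic energy above the separated molecules at ωB97M-V/def2-TZVP//B3LYP-D3(BJ)/def2-SVP in the gas phase of the substituted carbon at carbon path and that of the substituted carbon at oxygen path lie 0.4 kcal/mol apart, which counts as about the same. Does either path stand clear of the other? The substituted carbon at carbon path and the substituted carbon at oxygen path lie too close to name a winner.

What, then, can still be told apart at the two saddle points? One comparison can be cleared away at once: the two paths are about the same in the mean share of their change in bond order that the two forming bonds have made and the charge on C2, all at the transition state. The balance between the two new bonds remains to be examined. The synchronicity at the transition state of the substituted carbon at carbon path, 0.77, is larger than that at the transition state of the substituted carbon at oxygen path, 0.58. On the substituted carbon at oxygen path, which new bond has come further? At the transition state of the substituted carbon at oxygen path, O9-C3 is less advanced than C2-C8.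

Next, the charges, beginning with the atom that each path sends to a different carbon. The charge on O9 at the transition state of the substituted carbon at carbon path, -0.65 e, is more positive than that at the transition state of the substituted carbon at oxygen path, -0.74 e. And what of the two carbons of the triple bond? The substituted carbon at carbon path shows C3 with a charge of -0.11 e at the transition state of the substituted carbon at carbon path and C8 with a charge of -0.09 e. The substituted carbon at oxygen path shows C8 with a charge of -0.23 e at the transition state of the substituted carbon at oxygen path and C3 with a charge of 0.03 e.

The two products are different molecules, and a sceptic asks for their energies as well. The reaction energy in electronic energy between the separate, relaxed molecules of the two sides at ωB97M-V/def2-TZVP//B3LYP-D3(BJ)/def2-SVP in the gas phase on the substituted carbon at carbon path, -45.4 kcal/mol, is higher than that on the substituted carbon at oxygen path, -48.9 kcal/mol.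

One last demand concerns the two barriers at the level that produced the geometries. The barrier in electronic energy above the separated molecules at B3LYP-D3(BJ)/def2-SVP in the gas phase on the substituted carbon at oxygen path, 13.2 kcal/mol, is higher than that on the substituted carbon at carbon path, 12.0 kcal/mol.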